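How high is the barrier of this step, and how far does the number differ from one level of theory to another?

Let us start from what the drawing shows: `CC(=O)/[C:6](=[CH:7]/[C:5](C)=[N:2]/C)[CH3:8]>>CC(=O)[C:6](/[CH:7]=[C:5](/C)[NH:2]C)=[CH2:8]`. C6 carries the acetyl group and the methyl carbon C8. C7 bears one hydrogen and links C6 to C5. C5 carries a methyl group and stands double-bonded to N2, and N2 carries a methyl group of its own. H8 sits on C8 on the left and on N2 on the right. As drawn, from left to right, this step is a [1,5] sigmatropic shift of hydrogen from a methyl group, cis to the imine carbon and facing the lone pair of nitrogen, to the nitrogen of a 1-azadiene, giving a dienamine. Reading the two sides against each other, H8-C8 breaks and H8-N2 forms. C8-C6 rises to a double bond, C6-C7 drops to a single bond, C7-C5 rises to a double bond and C5-N2 drops to a single bond.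

Your question has two parts. What does the climb from the left-hand structure to the saddle point cost at the level that produced the structures? And what do other levels give on those same structures? The saddle point and the minima on both sides were optimised at B3LYP-D3(BJ)/def2-SVP, and each other level in this answer is a single point on those geometries.

Unless something else is named, an energy here is an electronic energy at B3LYP-D3(BJ)/def2-SVP in the gas phase and a barrier is counted from the minimum at the reactant end of the path. The calculation gives a 23.9 kcal/mol barrier at B3LYP-D3(BJ)/def2-SVP in the gas phase, in electronic energy, above the minimum at the reactant end of the path. The path between its two ends carries a reaction energy of 2.1 kcal/mol at B3LYP-D3(BJ)/def2-SVP in the gas phase, in electronic energy, between the minima at the two ends of the path.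

Now the single points, one functional after another, and within each functional one basis set after another. The first single point keeps the basis set of the geometry's own level. It brings a 24.3 kcal/mol barrier at B3LYP/def2-SVP//B3LYP-D3(BJ)/def2-SVP in the gas phase, in electronic energy, above the minimum at the reactant end of the path. Beside that barrier stands a reaction energy of 2.4 kcal/mol at B3LYP/def2-SVP//B3LYP-D3(BJ)/def2-SVP in the gas phase, in electronic energy, between the minima at the two ends of the path. What is the shift against the geometry's own level? With B3LYP-D3(BJ)/def2-SVP as the reference, B3LYP/def2-SVP//B3LYP-D3(BJ)/def2-SVP moves the barrier, counted from the minimum at the reactant end of the path, by no more than 0.4 kcal/mol, in electronic energy in the gas phase: the two values count as about the same.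

The next two levels share a functional and differ in basis set. The first of them brings a 27.4 kcal/mol barrier at M06-2X/6-311+G(d,p)//B3LYP-D3(BJ)/def2-SVP in the gas phase, in electronic energy, above the minimum at the reactant end of the path. Its figure for the two ends is a reaction energy of 2.0 kcal/mol at M06-2X/6-311+G(d,p)//B3LYP-D3(BJ)/def2-SVP in the gas phase, in electronic energy, between the minima at the two ends of the path. And the shift? With B3LYP-D3(BJ)/def2-SVP as the reference, M06-2X/6-311+G(d,p)//B3LYP-D3(BJ)/def2-SVP gives a barrier, counted from the minimum at the reactant end of the path, that is 3.5 kcal/mol higher, in electronic energy in the gas phase. The second of the pair brings a 27.7 kcal/mol barrier at M06-2X/def2-TZVP//B3LYP-D3(BJ)/def2-SVP in the gas phase, in electronic energy, above the minimum at the reactant end of the path. For the two ends it has a reaction energy of 1.8 kcal/mol at M06-2X/def2-TZVP//B3LYP-D3(BJ)/def2-SVP in the gas phase, in electronic energy, between the minima at the two ends of the path. Its shift can be stated the same way: with B3LYP-D3(BJ)/def2-SVP as the reference, M06-2X/def2-TZVP//B3LYP-D3(BJ)/def2-SVP gives a barrier, counted from the minimum at the reactant end of the path, that is 3.8 kcal/mol higher, in electronic energy in the gas phase.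

The final two levels again share a functional and differ in basis set, and the first of them keeps the basis set of the geometry's own level. That one brings a 22.0 kcal/mol barrier at PBE0-D3(BJ)/def2-SVP//B3LYP-D3(BJ)/def2-SVP in the gas phase, in electronic energy, above the minimum at the reactant end of the path. The two ends stand at a reaction energy of 1.4 kcal/mol at PBE0-D3(BJ)/def2-SVP//B3LYP-D3(BJ)/def2-SVP in the gas phase, in electronic energy, between the minima at the two ends of the path. Here is its shift: with B3LYP-D3(BJ)/def2-SVP as the reference, PBE0-D3(BJ)/def2-SVP//B3LYP-D3(BJ)/def2-SVP gives a barrier, counted from the minimum at the reactant end of the path, that is 1.9 kcal/mol lower, in electronic energy in the gas phase. The second of this pair brings a 23.5 kcal/mol barrier at PBE0-D3(BJ)/def2-TZVP//B3LYP-D3(BJ)/def2-SVP in the gas phase, in electronic energy, above the minimum at the reactant end of the path. Its value for the two ends is a reaction energy of 2.0 kcal/mol at PBE0-D3(BJ)/def2-TZVP//B3LYP-D3(BJ)/def2-SVP in the gas phase, in electronic energy, between the minima at the two ends of the path. One shift remains to state: with B3LYP-D3(BJ)/def2-SVP as the reference, PBE0-D3(BJ)/def2-TZVP//B3LYP-D3(BJ)/def2-SVP moves the barrier, counted from the minimum at the reactant end of the path, by no more than 0.4 kcal/mol, in electronic energy in the gas phase: the two values count as about the same.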